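Question: for the rearrangement `[H]/N=[CH:6]\[C@H:4](O)[C:2](N)=[O:9]>>[H]/N=[CH:6]\[O:9]/[C:2](N)=[CH:4]\O`, what does a forecast made from the structures alone say about the transition state and the barrier, and what does the calculation give?

On seeing the structures, the forecaster thought of a shift of the iminomethyl group from carbon to oxygen. In the drawn reactant `[H]/N=[CH:6]\[C@H:4](O)[C:2](N)=[O:9]`, C6 carries the imine and is bonded to C4, which also bears the hydroxyl group and the amide carbon C2. In the drawn product `[H]/N=[CH:6]\[O:9]/[C:2](N)=[CH:4]\O`, C6 sits on O9. The bond C6-O9 forms and the bond C4-C6 breaks. C4-C2 rises to a double bond, and C2-O9 drops to a single bond. The reacting atoms C4, C2, O9 and C6 form a ring of four atoms at the transition state.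

The forecaster reasoned that O9 would act as the nucleophilic end and that C6 would be made electrophilic by its imine nitrogen. It reasoned that the electron density left on C4 would be taken up by the former carbonyl system. A migration across so small a cycle was expected to be electronically disfavoured, and the exchange of a carbonyl for an enol was expected to add to the cost, so the forecaster expected a high barrier. Both partial bonds to C6 should be long at the saddle point, and the forecaster expected the breaking one to be the longer of the two. The forecaster argued that carbon bonds should stretch further than oxygen bonds. The forecaster mistook the migration for a symmetrical one, though it runs from carbon to oxygen, and judged that this supposed symmetry would keep the transition state in the middle of the path.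

Now the computed geometry. The reactant minimum has C4-C6 measuring 1.53 Å at the reactant end of the path. The optimised saddle point shows C4-C6 measuring 2.15 Å at the transition state. The forecast of 2.05 Å for C4-C6 came out 0.10 Å too short, which counts as a hit. The new contact appears as C6-O9 measuring 1.79 Å. For this forming bond, the forecast of 1.95 Å for C6-O9 came out 0.16 Å too long. The vibrational analysis yields a single imaginary frequency of 708i cm-1, and within that mode C6-O9 makes up 63% of the stretching of the two forming and breaking bonds in the imaginary mode.

The next question is how far the bonding has changed at that point. A word on terms: by bond order is meant the Wiberg bond order in the IAO basis, by charge the IAO charge. The analysis assigns a bond order of 0.46 for C6-O9 at the transition state and a bond order of 0.35 for C4-C6. Across both, the two forming and breaking bonds have made 54% of their change in bond order on average. On the place of the saddle point along the path, the blind forecast that the transition state would be central holds: the saddle point is central.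

The height of the barrier remains. As a convention, the level is B3LYP-D3(BJ)/def2-SVP in the gas phase and the energies are given in electronic energy, unless something else is named; a barrier is counted from the minimum at the reactant end of the path. The calculation gives a barrier in electronic energy above the minimum at the reactant end of the path at B3LYP-D3(BJ)/def2-SVP in the gas phase that comes to 76.6 kcal/mol. Set against this number, the blind forecast of 49.0 kcal/mol for the barrier in electronic energy above the minimum at the reactant end of the path at B3LYP-D3(BJ)/def2-SVP in the gas phase came out 27.6 kcal/mol too low.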